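Question: how does the ring closure `C[C:8](=[O:6])/[C:9](O)=[C:5](/C)N>>C[C:8]1=[C:9](O)[C:5](C)(N)[O:6]1` run, how high is its barrier, and what does its transition state look like?

The forecaster could see the two drawn structures, the list of changing bonds and the conditions of the calculation; it could see no energy, no length and no bond order. The open reactant `C[C:8](=[O:6])/[C:9](O)=[C:5](/C)N` has a carbonyl group at C8, a hydroxyl group on C9, and an amino group and a methyl group on C5. In the product `C[C:8]1=[C:9](O)[C:5](C)(N)[O:6]1` the oxygen O6 is joined to C5, so a ring of four atoms is closed. C5-O6 forms. C9-C5 drops to a single bond, C9-C8 rises to a double bond, and C8-O6 drops to a single bond.

The forecaster reasoned that the amino group on C5 pushes electrons toward the carbonyl oxygen at the other end of the chain. It expected a polarised transition state, with the nitrogen lone pair supporting positive character at C5. The forecaster thought that this polar character would lower the barrier, and that the hydroxyl group on C9 would help further. Against this, the forecaster judged that the small ring would be costly and that the product would lose both the carbonyl group and the conjugation of the chain. The step should therefore cost energy overall. The forecaster concluded that the transition state would lie late, and it expected the new bond to be already fairly short there.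

Now the calculation, beginning with geometry. At the saddle point the reacting atoms form a ring of four atoms, and the optimised structure has a C5-O6 distance of 2.27 Å at the transition state; the closed ring ends with a C5-O6 distance of 1.51 Å at the product end of the path. On this distance, the blind forecast of 2.00 Å for C5-O6 at the transition state was 0.27 Å too short.

The next question is how far the bonds have changed at that point. A definition is needed: by bond order is meant the Wiberg bond order in the IAO basis, by charge the IAO charge, at B3LYP-D3(BJ)/def2-SVP. The new contact carries a C5-O6 bond order of 0.22 at the transition state, and the carbonyl bond keeps a C8-O6 bond order of 1.35. In the carbon chain the calculation finds a C9-C5 bond order of 0.99 and a C9-C8 bond order of 1.47. C5-O6 has covered 21% of the way to its product bond order, and along the path the bonds change in one stage. As to the place of the saddle point on the path, the blind forecast that the transition state would be late does not hold: the saddle point is early.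

The energies remain. Their convention: what follows is electronic energy at ωB97M-V/def2-TZVP on geometries from B3LYP-D3(BJ)/def2-SVP in the gas phase wherever nothing else is named, with each barrier counted from the minimum at the reactant end of the path. The closure ends with a reaction energy in electronic energy between the minima at the two ends of the path at ωB97M-V/def2-TZVP//B3LYP-D3(BJ)/def2-SVP in the gas phase that comes to 29.6 kcal/mol. Two other functionals were tried on the same geometries, and one yields a 48.8 kcal/mol barrier in electronic energy above the minimum at the reactant end of the path at B3LYP-D3(BJ)/def2-SVP in the gas phase. The other yields a 48.7 kcal/mol barrier in electronic energy above the minimum at the reactant end of the path at M06-2X/def2-TZVP//B3LYP-D3(BJ)/def2-SVP in the gas phase. The reference value is a 46.1 kcal/mol barrier in electronic energy above the minimum at the reactant end of the path at ωB97M-V/def2-TZVP//B3LYP-D3(BJ)/def2-SVP in the gas phase. The blind forecast of 35.0 kcal/mol for the barrier in electronic energy above the minimum at the reactant end of the path at ωB97M-V/def2-TZVP//B3LYP-D3(BJ)/def2-SVP in the gas phase was 11.1 kcal/mol too low.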